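Start with what sits on the reacting atoms in `CCc1cc[c:9](-[c:6]2[n:2][o:1][c:8](=O)[o:5]2)cc1>>CCc1cc[c:9]([N:2]=[C:6]=[O:5])cc1.O=[C:8]=[O:1]`. C9 is a benzene carbon, and an ethyl group stands para to it. The other substituent is a five-membered ring holding two carbons, one nitrogen and two oxygens. C9 carries C6 of that ring. C6 also bears N2 and O5, N2 is joined to O1, and C8 joins O1 to O5 and carries an exocyclic oxygen. Which bonds must change? C9-N2 forms, while C9-C6, N2-O1 and C8-O5 break. C6-O5 and O1-C8 each rise to a double bond.

The step drawn here, read from left to right, is a loss of carbon dioxide from a dioxazolone to an isocyanate (the Lossen type).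

What would you expect from the structures alone? The forecaster reasoned that carbon dioxide would be an extremely stable fragment to leave. It reasoned that the ring and the weak nitrogen-oxygen bond would be lost and that an isocyanate with two strong cumulated double bonds would be gained. The forecaster expected the step to run downhill. The forecaster pictured the aryl migration in the same step as the loss of carbon dioxide. The forecaster thought that the barrier should be set mainly by the cost of stretching the nitrogen-oxygen bond and the C8-O5 bond.

So how high is the climb? From here on, energies are given in electronic energy at ωB97M-V/def2-TZVP//B3LYP-D3(BJ)/def2-SVP in the gas phase, unless something else is named, and a barrier is counted from the reactant at its lowest located minimum. The saddle point stands at a barrier of 45.0 kcal/mol in electronic energy above the reactant at its lowest located minimum at ωB97M-V/def2-TZVP//B3LYP-D3(BJ)/def2-SVP in the gas phase. On the climb itself, the blind forecast of 33.0 kcal/mol for the barrier in electronic energy above the reactant at its lowest located minimum at ωB97M-V/def2-TZVP//B3LYP-D3(BJ)/def2-SVP in the gas phase came out 12.0 kcal/mol too low.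

Now keep that saddle point and change the kind of energy. With zero-point energy you read a barrier of 41.7 kcal/mol in electronic energy with zero-point energy above the reactant at its lowest located minimum at ωB97M-V/def2-TZVP//B3LYP-D3(BJ)/def2-SVP in the gas phase. The enthalpy of activation is the enthalpy difference between saddle point and reactant: electronic energy plus zero-point and thermal terms plus pressure-volume work. Next comes a barrier of 42.5 kcal/mol in enthalpy above the reactant at its lowest located minimum at ωB97M-V/def2-TZVP//B3LYP-D3(BJ)/def2-SVP in the gas phase. And free energy? The harmonic treatment gives a barrier of 40.0 kcal/mol in free energy (harmonic, 1 atm) above the reactant at its lowest located minimum at ωB97M-V/def2-TZVP//B3LYP-D3(BJ)/def2-SVP in the gas phase. The Grimme treatment of the low modes gives a barrier of 40.6 kcal/mol in free energy (low modes after Grimme, 1 atm) above the reactant at its lowest located minimum at ωB97M-V/def2-TZVP//B3LYP-D3(BJ)/def2-SVP in the gas phase. What of the standard state? The harmonic treatment then gives a barrier of 40.0 kcal/mol in free energy (harmonic, 1 M) above the reactant at its lowest located minimum at ωB97M-V/def2-TZVP//B3LYP-D3(BJ)/def2-SVP in the gas phase. The Grimme treatment gives a barrier of 40.6 kcal/mol in free energy (low modes after Grimme, 1 M) above the reactant at its lowest located minimum at ωB97M-V/def2-TZVP//B3LYP-D3(BJ)/def2-SVP in the gas phase.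

Now hold the geometries fixed and change the method instead. With the saddle point and the minima on both sides kept as optimised at B3LYP-D3(BJ)/def2-SVP, the barrier in electronic energy above the reactant at its lowest located minimum in the gas phase comes to 42.0 kcal/mol at B3LYP-D3(BJ)/def2-SVP, 52.7 kcal/mol at M06-2X/6-31G(d), 49.7 kcal/mol at M06-2X/def2-TZVP, 49.4 kcal/mol at PBE0-D3(BJ)/def2-SVP and 45.0 kcal/mol at ωB97M-V/def2-TZVP. Set against the geometry's own level, in electronic energy in the gas phase, the change from B3LYP-D3(BJ)/def2-SVP to M06-2X/6-31G(d)//B3LYP-D3(BJ)/def2-SVP raises the barrier, counted from the reactant at its lowest located minimum, by 10.7 kcal/mol. Next, in electronic energy in the gas phase, the change from B3LYP-D3(BJ)/def2-SVP to M06-2X/def2-TZVP//B3LYP-D3(BJ)/def2-SVP raises the barrier, counted from the reactant at its lowest located minimum, by 7.7 kcal/mol. Then, in electronic energy in the gas phase, the change from B3LYP-D3(BJ)/def2-SVP to PBE0-D3(BJ)/def2-SVP//B3LYP-D3(BJ)/def2-SVP raises the barrier, counted from the reactant at its lowest located minimum, by 7.4 kcal/mol.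

What about a continuum around the molecule? Going from the gas phase to a conductor-like polarizable continuum model of acetonitrile at B3LYP-D3(BJ)/def2-SVP, in electronic energy, lowers the barrier, counted from the reactant at its lowest located minimum, by 1.2 kcal/mol. Likewise, going from the gas phase to the SMD (solvation model based on density) continuum model of acetonitrile at B3LYP-D3(BJ)/def2-SVP, in electronic energy, lowers the barrier, counted from the reactant at its lowest located minimum, by 1.4 kcal/mol. For the second solvent, going from the gas phase to a conductor-like polarizable continuum model of toluene at B3LYP-D3(BJ)/def2-SVP, in electronic energy, moves the barrier, counted from the reactant at its lowest located minimum, by 0.6 kcal/mol, which counts as about the same. With the other model, going from the gas phase to the SMD (solvation model based on density) continuum model of toluene at B3LYP-D3(BJ)/def2-SVP, in electronic energy, moves the barrier, counted from the reactant at its lowest located minimum, by 0.6 kcal/mol, which counts as about the same.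

Where does the step lead? The path has a reaction energy of -40.0 kcal/mol in electronic energy between the minima at the two ends of the path at ωB97M-V/def2-TZVP//B3LYP-D3(BJ)/def2-SVP in the gas phase. The step shows a reaction energy of -45.1 kcal/mol in electronic energy between the minima at the two ends of the path at B3LYP-D3(BJ)/def2-SVP in the gas phase. The calculation adds a reaction energy of -37.2 kcal/mol in electronic energy between the separate, relaxed molecules of the two sides at ωB97M-V/def2-TZVP//B3LYP-D3(BJ)/def2-SVP in the gas phase. The blind forecast of -57.0 kcal/mol for the reaction energy in electronic energy between the separate, relaxed molecules of the two sides at ωB97M-V/def2-TZVP//B3LYP-D3(BJ)/def2-SVP in the gas phase came out 19.8 kcal/mol too low.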